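In `C[N-:2][N+:8]#[C:4]C(F)(F)F.CC[C:7](C)=[CH2:1]>>CC[C@:7]1(C)[C:4](C(F)(F)F)=[N:8][N:2](C)[CH2:1]1` the bonds to make are C4-C7 and N2-C1, and no atom leaves either molecule. As drawn, from left to right, this step is a 1,3-dipolar cycloaddition of a nitrile imine to an alkene. The left-hand partner has a chain of three heavy atoms: N2, N8 and C4. N2 carries a methyl group and the formal negative charge. N8 carries the formal positive charge and is triple-bonded to C4, and C4 carries a trifluoromethyl group. The other partner is the alkene, whose double bond joins C1, a methylene end, to C7, and C7 carries a methyl group and an ethyl group. The right-hand side is one molecule, a five-membered ring running through C1, N2, N8, C4 and C7. The new C4-C7 bond joins the carbon with the trifluoromethyl group to the carbon with the methyl and ethyl groups. The new N2-C1 bond joins the methylated nitrogen to the methylene end. C4-N8 drops to a double bond, and C7-C1 drops to a single bond. The product is drawn with no formal charges. C7 has four different groups on it in the product, and the drawing gives it one definite configuration. By reaction energy is meant the difference between the separate, relaxed molecules of the two sides; all energies are electronic energies in the gas phase; the geometries come from B3LYP-D3(BJ)/def2-SVP and stay the same at both levels. This step's reaction energy reads -60.0 kcal/mol at B3LYP/def2-SVP and -68.9 kcal/mol at B3LYP-D3(BJ)/def2-SVP; the shift is -8.9 kcal/mol. Among the 323 steps counted for this class, the shift has a median of -7.1 kcal/mol, eight of ten from -9.2 kcal/mol to -5.6 kcal/mol; among those counted, this step lies inside that span. For a further step of this class, take 7.1 kcal/mol off the value at B3LYP/def2-SVP, and the result estimates that step's reaction energy at B3LYP-D3(BJ)/def2-SVP, with a margin of 2.1 kcal/mol, that span's farthest reach from its median; the margin is on the shift between the two levels alone, not on how accurate either level is. On this step: -60.0 kcal/mol less 7.1 kcal/mol gives -67.1 kcal/mol; at B3LYP-D3(BJ)/def2-SVP the calculation gives -68.9 kcal/mol, a gap of 1.8 kcal/mol, inside the margin.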